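`C/[N:5]=[CH:8]/[CH:3]=[CH:4]\[O:6][C:7](=O)C1CCC1>>C[N:5](/[CH:8]=[CH:3]\[CH:4]=[O:6])[C:7](=O)C1CCC1`

`C[Si](C)(C)C[C:7](=O)[O:6]/[CH:4]=[CH:3]\[CH:8]=[N:5]\C>>C[Si](C)(C)C[C:7](=O)[N:5](C)/[CH:8]=[CH:3]\[CH:4]=[O:6]`

Taken from left to right as drawn, each of the two reactions is a 1,5-shift of an acyl group from oxygen to nitrogen.

Both reactions share one reacting frame: a five-atom chain running from the methyl-bearing nitrogen N5 through C8, C3 and C4 to O6, together with the carbonyl carbon C7 of the acyl group. On the left-hand side of each reaction stands a molecule in which C7 is bonded to O6, O6 to the alkene carbon C4, and C8 is double-bonded to N5. On the right-hand side stands a molecule in which N5 carries the methyl group, C7 and C8, and O6 ends the chain as the aldehyde oxygen on C4. N5-C7 forms and O6-C7 breaks. C8-C3 rises to a double bond, and C4-O6 rises to a double bond. N5-C8 drops to a single bond, and C3-C4 drops to a single bond. The one group that is changed sits directly on C7, an atom whose bonds change, on both sides of each reaction. In the cyclobutyl member it is a ring of four carbon atoms, attached through one ring carbon. In the (trimethylsilyl)methyl member it is a methylene group bearing a silicon atom with three methyl groups.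

Two reaction energies within 1.0 kcal/mol of each other are too close to call; otherwise the more negative one is named as the lower; neither kind of energy has structures of its own: structures and harmonic frequencies are those of B3LYP-D3(BJ)/def2-SVP; either member's reaction energy is a difference between the reactant and the product, each at its lowest located minimum: right-hand side less left-hand side; only the kind of energy changes; level and medium stay B3LYP-D3(BJ)/def2-SVP and the gas phase; free energy is meant at 298.15 K, with each molecule as an ideal gas at 1 atm.

In electronic energy the cyclobutyl member shows a reaction energy of -8.6 kcal/mol, the (trimethylsilyl)methyl member one of -6.1 kcal/mol, so that the cyclobutyl member lies 2.5 kcal/mol lower.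

Taken in free energy, the reaction energy is -6.5 kcal/mol in the cyclobutyl member's case and -4.3 kcal/mol in the (trimethylsilyl)methyl member's; the difference comes to 2.2 kcal/mol, and the lower value belongs to the cyclobutyl member.

On paper, the (trimethylsilyl)methyl member's reaction forwards and the cyclobutyl member's backwards add up to an exchange, whose energy is the (trimethylsilyl)methyl member's reaction energy less the cyclobutyl member's.

On going from electronic energy to free energy the reaction energy of the cyclobutyl member shifts by +2.1 kcal/mol, the one of the (trimethylsilyl)methyl member by +1.8 kcal/mol; the difference reads +2.5 kcal/mol in electronic energy and +2.2 kcal/mol in free energy and so changes by 0.3 kcal/mol.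

From 148 reactions of this class 169 pairs were formed and counted: signs aside, the median is 1.5 kcal/mol for a reaction energy's shift and 0.6 kcal/mol for a difference's change, and 1.1 kcal/mol bounds the change in eight pairs out of ten; a lower member can be named in electronic energy in 108 pairs: in free energy the same member is lower in 98, the other in none, and the call is too close in 10; this pair was itself counted for the class.

For one more pair from the class, take the difference in free energy to be its value in electronic energy: within 1.1 kcal/mol of that value eight times out of ten; of the 108 ranked pairs the ranking survives in 98; for a single reaction energy the median shift is 1.5 kcal/mol: at least twice a difference's 0.6 kcal/mol; whether the harmonic treatment is right in itself, these counts do not say.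

In this pair the difference changes by 0.3 kcal/mol, within the rule's 1.1 kcal/mol; the ranking is the same both times: the cyclobutyl member lies lower in electronic energy and in free energy.

How often such an estimate holds was counted on some computed cases of the class; for further cases it may hold less often.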